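Take the two reactants as they are drawn, at the reactant end of the path, and read them the way one reads any planned step: `COC(=O)[N-:2]/[N+:5](C)=[N:7]/C.CC(=O)O[CH:6]=[CH2:9]>>COC(=O)[N:2]1[N:5](C)[N:7](C)[CH2:9][C@@H:6]1OC(C)=O`. As drawn, from left to right, this step is a 1,3-dipolar cycloaddition of an azimine to an alkene.

The first partner is a chain of three nitrogens. N2 carries the methoxycarbonyl group and the formal negative charge. N5, in the middle of the chain, carries a methyl group and the formal positive charge. N7 carries the other methyl group and is drawn with a double bond to N5. The second partner is a small alkene: C6 carries the acetoxy group and one hydrogen, and C9 is the methylene end.

Matching the labels to the drawn product tells me what has to happen. N7-C9 forms and N2-C6 forms, so the two ends of the nitrogen chain close onto the two alkene carbons. N7 ends up bound to the methylene carbon C9, and N2 ends up bound to C6, the carbon with the acetoxy group. N7-N5 drops to a single bond, and C9-C6 drops to a single bond. The drawn product holds a five-membered ring of three nitrogens and two carbons, and it carries no formal charges. The transition state on this path has the endo shape.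

Anyone planning this step wants to know how high the climb is and where its top lies. Two conventions apply to everything that comes next. Energies are given in electronic energy at B3LYP-D3(BJ)/def2-SVP in the gas phase, unless something else is named, and a barrier is counted from the complex of the two partners. By bond order is meant the Wiberg bond order in the IAO basis.

How far apart are N7 and C9, and N2 and C6, at the opening of the stretch where the bonds change? At 1% of the stretch of the path in which the bonds change the electronic energy at B3LYP-D3(BJ)/def2-SVP in the gas phase is 4.9 kcal/mol above the complex of the two partners, with N7-C9 at 2.70 Å (bond order 0.05), N2-C6 at 2.62 Å (0.05). The path has a single stage.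

Where does the transition state lie? The transition state comes at 56% of the stretch of the path in which the bonds change. Judged by how far the bond changes have come, the transition state is central.

And how do N7-C9 and N2-C6 stand at that top? At 56% of the stretch of the path in which the bonds change the electronic energy at B3LYP-D3(BJ)/def2-SVP in the gas phase is 16.0 kcal/mol above the complex of the two partners, with N7-C9 at 2.03 Å (bond order 0.47), N2-C6 at 2.09 Å (0.36).

How high is that top for someone weighing up the step? The calculation gives a 16.0 kcal/mol barrier in electronic energy above the complex of the two partners at B3LYP-D3(BJ)/def2-SVP in the gas phase. Beside it stands a 22.1 kcal/mol barrier in electronic energy above the complex of the two partners at ωB97M-V/def2-TZVP//B3LYP-D3(BJ)/def2-SVP in the gas phase.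

What do N7-C9 and N2-C6 look like near the close of the stretch? At 99% of the stretch of the path in which the bonds change the electronic energy at B3LYP-D3(BJ)/def2-SVP in the gas phase is 16.1 kcal/mol below the complex of the two partners, with N7-C9 at 1.52 Å (bond order 0.97), N2-C6 at 1.58 Å (0.90). The point at 99% of that stretch is not the path's end: its energy stands 13.6 kcal/mol above the minimum at the product end of the path. The step shows a reaction energy in electronic energy between the minima at the two ends of the path at B3LYP-D3(BJ)/def2-SVP in the gas phase that comes to -29.7 kcal/mol.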